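One position varies in this series: a ring carbon of a six-membered dione, which carries a methylthio, a bromo, a chloro or a fluoro group. The four diones are `CSC1=CC(=O)C=CC1=O` for methylthio, `O=C1C=CC(=O)C(Br)=C1` for bromo, `O=C1C=CC(=O)C(Cl)=C1` for chloro and `O=C1C=CC(=O)C(F)=C1` for fluoro. Each meets the same chlorinated diene, `C=CC(=C)Cl`. The methylthio member, with its reacting atoms labelled, is drawn as `Cl[C:7]([CH:8]=[CH2:6])=[CH2:9].CSC1=CC(=O)[CH:4]=[CH:2]C1=O>>CSC1=CC(=O)[C@@H:4]2[CH2:6][CH:8]=[C:7](Cl)[CH2:9][C@@H:2]2C1=O`.

The labels mean the same in all four members. C6 and C9 are the end carbons of the diene, C8 and C7 are its inner carbons, and C7 bears the chlorine. C4 and C2 are the carbons of the unsubstituted double bond of the dione; each is joined to a carbonyl carbon, and the two carbonyl groups stand opposite each other in the ring. Two bonds form, C6-C4 and C9-C2, and they close a new six-membered ring of C2, C4, C6, C8, C7 and C9. As drawn, C4-C2 drops to a single bond. C6-C8 drops to a single bond, C7-C9 drops to a single bond, and C8-C7 rises to a double bond. The chlorine stays on C7, C6 and C9 end as ring methylene carbons, and C4 and C2 each keep one hydrogen. The product of the methylthio member, `CSC1=CC(=O)[C@@H:4]2[CH2:6][CH:8]=[C:7](Cl)[CH2:9][C@@H:2]2C1=O`, holds the new ring fused to the old one along C4-C2, and the double bond at the varied carbon stands unchanged. In all four members the reacting atoms form a ring of six atoms at the transition state.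

The difference lies outside that ring. The carbon that bears the group is no reacting atom: one carbonyl carbon separates it from C2, whereas its alkene neighbour and the second carbonyl carbon separate it from C4. The members fall into two groups by the atom attached there. The methylthio group is bound through sulfur and carries a methyl carbon beyond it. The bromo, chloro and fluoro members each carry a single halogen atom at that place, and they differ from one another in that atom alone.

Three questions are open. How high is the barrier in each member, and do the sulfur member and the halogen members part? Does the reaction energy change from member to member along with it? And how far has each new bond come at the saddle point, given that the bond at C2 stands nearer the varied group as drawn?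

Energies come in at this point, and here the level is ωB97M-V/def2-TZVP//B3LYP-D3(BJ)/def2-SVP in the gas phase, energies are told in electronic energy and a barrier is measured from the separated molecules, save where something else is named. The members are compared by their exo transition states, and the endo ones are left out. In rising order of the barrier in electronic energy above the separated molecules at ωB97M-V/def2-TZVP//B3LYP-D3(BJ)/def2-SVP in the gas phase: the bromo member, 16.0 kcal/mol, and the chloro member, 16.1 kcal/mol, and the methylthio member, 16.1 kcal/mol, and the fluoro member, 16.2 kcal/mol, about the same. The four values span a range of 0.2 kcal/mol between the lowest and the highest value of the barrier in electronic energy above the separated molecules at ωB97M-V/def2-TZVP//B3LYP-D3(BJ)/def2-SVP in the gas phase in the series.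

Now the reaction energy, taken across the same four members. In rising order of the reaction energy in electronic energy between the separate, relaxed molecules of the two sides at ωB97M-V/def2-TZVP//B3LYP-D3(BJ)/def2-SVP in the gas phase: the fluoro member, -45.9 kcal/mol, and the methylthio member, -45.9 kcal/mol, and the bromo member, -45.8 kcal/mol, and the chloro member, -45.8 kcal/mol, about the same.

The last question concerns the new bonds, and bond orders are Wiberg bond orders in the IAO basis, at B3LYP-D3(BJ)/def2-SVP. The transition state is early in all four members. The two forming bonds have made 34% of their change in bond order on average at the transition state of the methylthio member, and at the transition state of the methylthio member, C6-C4 and C9-C2 are about equally far along. In the bromo reaction, C6-C4 has made 33% of its change in bond order at the transition state of the bromo member, and C9-C2 has made 36% of its change in bond order. Turning to chlorine, C6-C4 has made 34% of its change in bond order at the transition state of the chloro member, and C9-C2 has made 35% of its change in bond order. The calculation also has it that at the transition state of the chloro member, C9-C2 and C6-C4 are about equally far along. With fluorine in place, C6-C4 has made 34% of its change in bond order at the transition state of the fluoro member, and C9-C2 has made 35% of its change in bond order. In the optimised structure, C9-C2 and C6-C4 are about equally far along at the transition state of the fluoro member.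

How evenly do the two bonds change in each saddle point? The sulfur member and the fluorine member come out with a synchronicity of 0.99 at the transition state of the methylthio member and a synchronicity of 0.99 at the transition state of the fluoro member. Beside these stand a synchronicity of 0.98 at the transition state of the chloro member and a synchronicity of 0.95 at the transition state of the bromo member.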